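`O=[C:6](O/[CH:7]=[CH:2]/O)[NH2:3]`

The bonds to be made and broken, C6-C7, N3-C2 and C6-N3, stand in the labelled reaction `O=[C:6](O/[CH:7]=[CH:2]/O)[NH2:3]>>O=[C:6]1O[C@H:7]1[C@H:2](O)[NH2:3]`. In this step a carbon-carbon bond forms, a carbon-nitrogen bond forms, a carbon-nitrogen bond breaks and a carbon-carbon double bond becomes a single bond; the steps of its class, steps that start from one molecule, taken from two public data sets and computed anew, all share this pattern of bonds between the same elements. Of a structure only the changing bonds, and which of them have an atom in common, decide on membership; 10 non-hydrogen atoms is the largest member's size. The reactant is an open-chain molecule, a carbamate ester of an enediol. Its carbonyl carbon C6 bears three groups: a doubly bonded oxygen, the amino nitrogen N3 with its two hydrogens, and the ester oxygen that links C6 to the alkene carbon C7. C7 carries one hydrogen and is double-bonded to C2, which carries one hydrogen and a hydroxyl group. C6-N3 breaks, which takes the nitrogen off the carbonyl carbon, and N3-C2 forms, which places the amino group on C2. In the same step C6-C7 forms and C7-C2 drops to a single bond. At the saddle point the reacting atoms C6, C7, C2 and N3 form a ring of four atoms. What is new in the product is a three-membered lactone ring of C6, C7 and the ester oxygen. Outside that ring, C2 now bears the hydroxyl group and the amino group on one carbon, and C7 and C2 are both drawn as stereocentres. B3LYP-D3(BJ)/def2-SVP, gas phase, for energies, geometries and harmonic frequencies alike; in this class one molecule passes through the saddle point, and both barriers count from the minimum at the reactant end of the path. No vibration is ever at rest; what all of them keep at absolute zero is the zero-point energy, and its change enters the barrier. -0.7 kcal/mol: that is the correction of this step, whose barrier is 76.6 kcal/mol in electronic energy and 75.9 kcal/mol with zero-point energy. Counted over 180 of the class's steps, the correction has a median of -2.0 kcal/mol; the middle four fifths reach from -3.8 kcal/mol to -1.2 kcal/mol; the step told here lies over that range. An estimate for a further step of the class: its electronic barrier with 2.0 kcal/mol taken off, give or take 1.8 kcal/mol; at least four counted steps in five bear that out. For this step the median correction gives 74.6 kcal/mol, the computed barrier 75.9 kcal/mol: a gap of 1.3 kcal/mol, inside the margin; the margin is the longer of that range's two sides from the median, so a step beyond the end nearer the median can still lie inside it.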